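Student: When someone quotes the barrier for this sulfoxide elimination, which number do they mean?

Start from the drawing, `C[CH2:9][CH2:7][S@@:3](C)=[O:4]>>C[CH:9]=[CH2:7].C[S:3][OH:4]`. S3 carries a methyl group, the oxygen O4 and the methylene C7. C7 is joined to C9, which carries a methyl group and H9. H9-O4 forms, H9-C9 breaks and C7-S3 breaks, while C9-C7 rises to a double bond and S3-O4 drops to a single bond. The reacting atoms make a ring of five, and the products are `C=CC` and `CSO`.

The forecaster reasoned that the methyl group on C9 should help the developing alkene slightly. It thought that, with no acidifying group on C9, the barrier should lie in the normal range for plain alkyl sulfoxides. For the reaction energy, the forecaster argued that a new pi bond and a new oxygen-hydrogen bond would replace two sigma bonds, and that the sulfur-oxygen bond would weaken. It expected a slightly exothermic step.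

Now a convention is needed: the level is M06-2X/def2-TZVP//B3LYP-D3(BJ)/def2-SVP in the gas phase and the energies are given in electronic energy, unless something else is named; a barrier is counted from the reactant at its lowest located minimum. At this level the saddle point stands for a barrier of 36.0 kcal/mol. On that height, the forecast of 30.0 kcal/mol for the barrier came out 6.0 kcal/mol too low. On the balance of the two sides, the blind forecast of -3.0 kcal/mol for the reaction energy between the separate, relaxed molecules of the two sides at M06-2X/def2-TZVP came out 20.0 kcal/mol too low.

Zero-point energy is the vibrational energy that a molecule keeps even in its ground state. In the calculation, going from electronic energy to electronic energy with zero-point energy lowers the barrier by 3.9 kcal/mol.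

Enthalpy adds the thermal energy of motion. Here going from electronic energy to enthalpy lowers the barrier by 4.1 kcal/mol.

Free energy brings in the entropy as well, with every vibration taken as harmonic. This level gives a barrier of 32.6 kcal/mol in free energy (harmonic, 1 atm) above the reactant at its lowest located minimum at M06-2X/def2-TZVP//B3LYP-D3(BJ)/def2-SVP in the gas phase.

After Grimme, the entropy of each vibration is a blend of a harmonic oscillator's and a free rotor's, with more rotor for softer vibrations. The standard state can also be changed from a pressure to a concentration. With both choices the calculation gives a barrier of 32.2 kcal/mol in free energy (low modes after Grimme, 1 M) above the reactant at its lowest located minimum at M06-2X/def2-TZVP//B3LYP-D3(BJ)/def2-SVP in the gas phase.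

The starting point is the second choice. This level also gives a barrier of 34.4 kcal/mol in electronic energy above the minimum at the reactant end of the path at M06-2X/def2-TZVP//B3LYP-D3(BJ)/def2-SVP in the gas phase.

The third choice is the level of theory, on one and the same geometry: the same saddle point gives a barrier in electronic energy above the reactant at its lowest located minimum of 24.6 kcal/mol at B3LYP-D3(BJ)/def2-SVP, 32.3 kcal/mol at B3LYP-D3(BJ)/def2-TZVP, 29.1 kcal/mol at ωB97M-V/def2-SVP, 29.6 kcal/mol at ωB97X-D/def2-SVP and 36.0 kcal/mol at M06-2X/def2-TZVP.

The medium comes at the end. In the calculation, going from the gas phase to a conductor-like polarizable continuum model of toluene at B3LYP-D3(BJ)/def2-SVP raises the barrier by 1.8 kcal/mol, and going from the gas phase to a conductor-like polarizable continuum model of acetonitrile at B3LYP-D3(BJ)/def2-SVP raises the barrier by 3.3 kcal/mol.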